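`O=C1N[CH2:9][CH2:3][O:8]1`

Three bonds to track. C9-H3 forms. C3-H3 breaks. C9-C3 breaks. That is the whole job, and I want it clear in my head before I look at anything else.

The starting structure is `O=C1N[CH2:9][CH2:3][O:8]1`. It is a five-membered ring. C9 is a methylene carbon attached to the ring nitrogen. C3 is the neighbouring ring carbon, attached to O8, and it carries H3. The target is `O=C(N[CH3:9])[O+:8]=[CH-:3]`. The ring is gone there. C9 has become a methyl group on nitrogen. C3 is drawn with a negative formal charge and a double bond to O8, which is drawn with a positive formal charge. In the drawing, then, C3-O8 rises to a double bond.

I note the geometry of the event. H3 sits on C3 and ends on C9, and these two carbons are bonded to each other at the start. The reacting atoms C9, C3 and H3 therefore make a ring of three atoms at the transition state.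

My questions. How does the path run? Where on it does the transition state lie? How high is it? And where do the three bonds stand at points on either side of the top?

I fix my conventions now: energies are given in electronic energy at B3LYP-D3(BJ)/def2-SVP in the gas phase, unless something else is named, and a barrier is counted from the minimum at the reactant end of the path. Also, the bond orders are of Wiberg's kind, in the IAO basis.

Shape of the path: the calculation gives that the path runs in one stage.

Now I walk it from the reactant end. I stop at a point on the climb and look at H3 between its two carbons, and at the distance between those carbons. The calculation gives that at 22% of the stretch of the path in which the bonds change the electronic energy at B3LYP-D3(BJ)/def2-SVP in the gas phase is 78.2 kcal/mol above the minimum at the reactant end of the path, with C9-H3 at 1.73 Å (bond order 0.09), C3-H3 at 1.12 Å (0.85), C9-C3 at 2.16 Å (0.76).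

Next I need the top. Where is it? By the calculation, the transition state lies at 43% of the stretch of the path in which the bonds change. And judged by how far the bond changes have come, the transition state is central.

How high is it? The calculation gives a barrier of 91.5 kcal/mol in electronic energy above the minimum at the reactant end of the path at B3LYP-D3(BJ)/def2-SVP in the gas phase. On the same geometry, the second method gives a barrier of 94.4 kcal/mol in electronic energy above the minimum at the reactant end of the path at ωB97M-V/def2-TZVP//B3LYP-D3(BJ)/def2-SVP in the gas phase.

What of the pace of each bond? I take them one by one. For the new bond to hydrogen, C9-H3 reaches half of its change at 42% of the stretch of the path in which the bonds change. For the old bond to hydrogen, C3-H3 reaches half of its change at 42% of that stretch. For the ring bond, C9-C3 reaches half of its change at 39% of that stretch.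

I move on to the product side of the top. The things to look at are again the place of H3 and the gap between the two carbons. The calculation gives that at 75% of the stretch of the path in which the bonds change the electronic energy at B3LYP-D3(BJ)/def2-SVP in the gas phase is 86.8 kcal/mol above the minimum at the reactant end of the path, with C9-H3 at 1.12 Å (bond order 0.82), C3-H3 at 1.73 Å (0.13), C9-C3 at 2.49 Å (0.12).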